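Which bonds have to be made and broken in `Fc1ccccc1[C:1]1=[C:9](Cl)[C:7](=[O:8])[C:3](=[O:5])[O:4]1>>[O+:5]#[C-:3].Fc1ccccc1[C:1](=[O:4])[C:9](Cl)=[C:7]=[O:8]`?

Two bonds have to break, O4-C3 and C3-C7, and both of them end at C3. As drawn, from left to right, this step is a loss of carbon monoxide from a furan-2,3-dione to an alpha-oxoketene.

Start with the reactant, `[O:5]=[C:3]1[O:4][C:1](c2ccccc2F)=[C:9](Cl)[C:7]1=[O:8]`, a five-membered ring of four carbons and one oxygen. Going round it from the oxygen, O4 is joined to C1, C1 to C9 by a double bond, C9 to C7, C7 to C3, and C3 back to O4. C7 is a ketone carbon bearing O8, and the neighbouring C3 is an ester carbonyl carbon bearing O5 as well as O4. C1 carries a phenyl ring with fluorine on the carbon next to its point of attachment, and C9 carries the chlorine.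

The right side holds two molecules, and no pair of atoms on it is newly bonded: every other change is one of bond order. Carbon monoxide, `[C-:3]#[O+:5]`, consists of C3 and O5 alone, and C3-O5 rises from a double to a triple bond. The other product, `[O:8]=[C:7]=[C:9](Cl)[C:1](=[O:4])c1ccccc1F`, is an open chain. In it, O4-C1 rises to a double bond, and C1 is now a ketone carbon between the fluorophenyl group and C9. C9-C1 drops to a single bond and C7-C9 rises to a double bond. C7 now carries two double bonds, one to C9 and one to O8.

A reaction energy is the difference between the separate, relaxed molecules of the two sides; one set of geometries, optimised at B3LYP-D3(BJ)/def2-SVP, serves both levels; the energies are electronic, in the gas phase. From B3LYP-D3(BJ)/def2-SVP to ωB97M-V/def2-TZVP this step's reaction energy goes from 26.3 kcal/mol to 18.5 kcal/mol, a shift of -7.8 kcal/mol. Within the class, over 350 counted steps, shifts run from -8.7 kcal/mol to -6.3 kcal/mol in eight cases of ten, with a median of -8.0 kcal/mol; among those counted, this step lies inside that span. As to a further step of the class, the estimate of the reaction energy at ωB97M-V/def2-TZVP is the value at B3LYP-D3(BJ)/def2-SVP less 8.0 kcal/mol, allowing 1.7 kcal/mol, that span's farthest reach from its median; the margin is on the shift between the two levels alone, not on how accurate either level is. On this step: 26.3 kcal/mol less 8.0 kcal/mol gives 18.3 kcal/mol, where ωB97M-V/def2-TZVP gives 18.5 kcal/mol, a gap of 0.2 kcal/mol, inside the margin.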